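Faced with `C=C[C:3](=O)[CH2:2][C:8](=[O:6])[N:5](C)C>>[O:6]=[C:8]=[CH2:2].C=C[C:3](=O)[N:5](C)C`, the forecaster thought of a single fragmentation across four centers. Read off the drawing, C3 is the ketone carbon and carries the vinyl group, C2 is the methylene carbon between C3 and C8, and C8 is the amide carbon that bears O6 and the dimethylamino nitrogen N5. The products are the ketene `[CH2:2]=[C:8]=[O:6]` and the amide `C=C[C:3](=O)[N:5](C)C`. The ketene holds C2, C8 and O6. The amide holds everything else: the vinyl group, C3 with its oxygen, and N5 with its two methyl groups. The dimethylamino group thus passes from C8 to C3. N5-C3 forms, C2-C3 breaks and N5-C8 breaks, and C2-C8 rises to a double bond in the ketene.

The forecaster pictured the transition state as a ring of N5, C3, C2 and C8, with three bonds changing at once. The forecaster reasoned that such a four-center transfer would be costly. It thought the nitrogen lone pair would be a poor nucleophile because it would be tied up in the amide carbonyl. It reasoned that the geometry would force an approach to C3 away from the ideal angle. The forecaster judged C2-C3 an ordinary carbon-carbon single bond that would get slight help from the developing ketene. The forecaster argued that the departing nitrogen would have to give up its amide character at C8. The vinyl group on C3 should do little for the four-center core. From these costs the forecaster inferred a number for the barrier. The forecaster reasoned that bond making and bond breaking would be coupled around the ring. It concluded that the transition state should be roughly synchronous and central. The forecaster assumed C2-C3 would be stretched and N5-C3 partly formed, and it guessed a length for each.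

The calculation locates a saddle point between the two ends of the path, with a single imaginary frequency of 394i cm-1. Along the path the bonds change in one stage. The level is ωB97M-V/def2-TZVP//B3LYP-D3(BJ)/def2-SVP in the gas phase and the energies are given in electronic energy, unless something else is named; a barrier is counted from the minimum at the reactant end of the path. The climb from the reactant to this saddle point amounts to a 58.6 kcal/mol barrier in electronic energy above the minimum at the reactant end of the path at ωB97M-V/def2-TZVP//B3LYP-D3(BJ)/def2-SVP in the gas phase. The blind forecast of 45.0 kcal/mol for the barrier in electronic energy above the minimum at the reactant end of the path at ωB97M-V/def2-TZVP//B3LYP-D3(BJ)/def2-SVP in the gas phase lies 13.6 kcal/mol under the calculated value. The fragmentation as a whole carries a reaction energy of 24.8 kcal/mol in electronic energy between the minima at the two ends of the path at ωB97M-V/def2-TZVP//B3LYP-D3(BJ)/def2-SVP in the gas phase.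

Turning to the geometry, the bond between the methylene carbon and the ketone carbon starts with C2-C3 measuring 1.53 Å at the reactant end of the path and stands at C2-C3 measuring 2.15 Å at the transition state. The forecast of 2.05 Å for C2-C3 is 0.10 Å shorter than the calculated value and counts as a hit. The new bond to nitrogen closes the path with N5-C3 measuring 1.37 Å at the product end of the path, and the saddle point has N5-C3 measuring 1.69 Å at the transition state. The forecast of 1.85 Å for N5-C3 is 0.16 Å longer than the calculated value. The amide bond that is given up runs from N5-C8 measuring 1.37 Å at the reactant end of the path to N5-C8 measuring 1.56 Å at the transition state.

The bond orders are of Wiberg's kind, in the IAO basis and the charges are IAO charges, at B3LYP-D3(BJ)/def2-SVP. On that scale the saddle point carries N5-C3 with a bond order of 0.64 at the transition state, C2-C3 with a bond order of 0.38 and N5-C8 with a bond order of 0.76. The two bonds of the ketene unit show C2-C8 with a bond order of 1.27 and C8-O6 with a bond order of 1.76. The charges can be read atom by atom. The methylene carbon shows C2 with a charge of -0.34 e at the reactant end of the path and C2 with a charge of -0.49 e at the transition state. The nitrogen shows N5 with a charge of -0.16 e at the reactant end of the path and N5 with a charge of -0.08 e at the transition state. The ketone carbon shows C3 with a charge of 0.37 e at the reactant end of the path and C3 with a charge of 0.39 e at the transition state. The amide carbon shows C8 with a charge of 0.41 e at the reactant end of the path and C8 with a charge of 0.39 e at the transition state.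

In the motion across the saddle point, C2-C3 makes up 59% of the stretching of the three forming and breaking bonds in the imaginary mode, N5-C3 makes up 34% of the stretching of the three forming and breaking bonds in the imaginary mode and N5-C8 makes up 7% of the stretching of the three forming and breaking bonds in the imaginary mode. The remaining question is how far the bonds have come. N5-C3 has made 52% of its change in bond order at the transition state, C2-C3 has made 61% of its change in bond order and N5-C8 has made 38% of its change in bond order. With C2-C3 ahead of N5-C8, the transition state is less synchronous than the forecaster guessed. On average the three forming and breaking bonds stand at 50% of their change in bond order. The blind forecast that the transition state would be central holds: the saddle point is central.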